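The question is how high the barrier of the step below is, and what that one word, barrier, stands for when a single saddle point carries several correct numbers. In `COC[C:2]#[N+:5][CH2-:6]` a methoxymethyl group sits on C2, the neighbouring N5 carries the formal positive charge, and the methylene end C6 carries the formal negative charge. In `Fc1cc(F)cc([C:7]#[N:4])c1` the cyano carbon C7 sits on a phenyl ring with two fluorine atoms, and N4 is the cyano nitrogen. The step as drawn is `COC[C:2]#[N+:5][CH2-:6].Fc1cc(F)cc([C:7]#[N:4])c1>>COC[C:2]1=[N:5][CH2:6][N:4]=[C:7]1c1cc(F)cc(F)c1`. As drawn, from left to right, this step is a 1,3-dipolar cycloaddition of a nitrile ylide to a cyano group.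

Two bonds form, C2-C7 and C6-N4, and each joins an end of one partner to an end of the other. The product `COCC1=NCN=C1c1cc(F)cc(F)c1` holds a five-membered ring with two nitrogen atoms, and the methoxymethyl group and the fluorinated phenyl ring stand on neighbouring ring carbons. How high is the saddle point between these two ends of the path? How far does that figure move when the kind of energy changes, and how far when the level of theory changes? Where does the step end up?

Unless something else is named, an energy here is an electronic energy at ωB97M-V/def2-TZVP on geometries from B3LYP-D3(BJ)/def2-SVP in the gas phase and a barrier is counted from the separated molecules. The starting figure is the bare electronic energy: the step has a barrier that comes to 7.6 kcal/mol above the separated molecules, in electronic energy at ωB97M-V/def2-TZVP//B3LYP-D3(BJ)/def2-SVP in the gas phase. Zero-point energy is the vibrational energy that a molecule keeps even in its lowest quantum state. With this term included, the step has a barrier that comes to 8.5 kcal/mol above the separated molecules, in electronic energy with zero-point energy at ωB97M-V/def2-TZVP//B3LYP-D3(BJ)/def2-SVP in the gas phase. Next in line, the step shows a barrier that comes to 8.3 kcal/mol above the separated molecules, in enthalpy at ωB97M-V/def2-TZVP//B3LYP-D3(BJ)/def2-SVP in the gas phase.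

Now the free energy, in its plain harmonic form. The step carries a barrier that comes to 19.9 kcal/mol above the separated molecules, in free energy (harmonic, 1 atm) at ωB97M-V/def2-TZVP//B3LYP-D3(BJ)/def2-SVP in the gas phase. The barrier, counted from the separated molecules, rises by 12.3 kcal/mol when free energy (harmonic, 1 atm) takes the place of electronic energy at B3LYP-D3(BJ)/def2-SVP in the gas phase. What does the treatment of the low modes do? It brings a barrier that comes to 21.6 kcal/mol above the separated molecules, in free energy (low modes after Grimme, 1 atm) at ωB97M-V/def2-TZVP//B3LYP-D3(BJ)/def2-SVP in the gas phase. And the standard state? The harmonic treatment gives a barrier that comes to 18.0 kcal/mol above the separated molecules, in free energy (harmonic, 1 M) at ωB97M-V/def2-TZVP//B3LYP-D3(BJ)/def2-SVP in the gas phase. The low-mode treatment gives a barrier that comes to 19.7 kcal/mol above the separated molecules, in free energy (low modes after Grimme, 1 M) at ωB97M-V/def2-TZVP//B3LYP-D3(BJ)/def2-SVP in the gas phase.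

Now the geometries stay fixed and the method of the energy changes. The barrier in electronic energy above the separated molecules in the gas phase, always with the saddle point and the minima on both sides as optimised at B3LYP-D3(BJ)/def2-SVP, comes to 4.9 kcal/mol at B3LYP-D3(BJ)/def2-SVP, 5.9 kcal/mol at M06-2X/6-31G(d), 3.7 kcal/mol at PBE0-D3(BJ)/def2-SVP and 7.6 kcal/mol at ωB97M-V/def2-TZVP. How far does each method move the figure from the one that supplied the geometries? Set against B3LYP-D3(BJ)/def2-SVP, M06-2X/6-31G(d)//B3LYP-D3(BJ)/def2-SVP moves the barrier, counted from the separated molecules, by 1.0 kcal/mol: the two values count as about the same; both barriers are in electronic energy in the gas phase. Set against B3LYP-D3(BJ)/def2-SVP, PBE0-D3(BJ)/def2-SVP//B3LYP-D3(BJ)/def2-SVP lowers the barrier, counted from the separated molecules, by 1.2 kcal/mol; both barriers are in electronic energy in the gas phase.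

Where does the step lead? The step has a reaction energy that comes to -57.9 kcal/mol between the minima at the two ends of the path, in electronic energy at ωB97M-V/def2-TZVP//B3LYP-D3(BJ)/def2-SVP in the gas phase. The path shows a reaction energy that comes to -53.6 kcal/mol between the minima at the two ends of the path, in electronic energy at B3LYP-D3(BJ)/def2-SVP in the gas phase.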